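`C[N:3]1[CH2:8][C@:4](C)(c2ccc(Br)cc2)[C:1]1=O`

Notes to self, reading the drawing. N3 is the ring nitrogen of the lactam and carries a methyl group. Its neighbour C1 is the carbonyl carbon, with an oxygen on it. C4, on the other side of C1, is a quaternary stereocentre with a methyl group and a para-bromophenyl group. C8 is a methylene between C4 and N3. The reaction as drawn: `C[N:3]1[CH2:8][C@:4](C)(c2ccc(Br)cc2)[C:1]1=O>>C[N:3]=[C:1]=O.C[C:4](c1ccc(Br)cc1)=[CH2:8]`. As drawn, from left to right, this step is a [2+2] cycloreversion of a beta-lactam to an alkene and an isocyanate.

The reactant has one four-membered ring, running N3, C8, C4, C1 and back to N3. Two of its bonds break, and they lie opposite each other in the ring: C4-C1 breaks, and C8-N3 breaks. One molecule gives two, and the stereocentre at C4 is gone in the alkene. What is new sits in the two remaining ring bonds. C4-C8 rises to a double bond, which leaves C4 bearing its methyl and aryl groups on an alkene carbon, and C8 as a terminal methylene end. N3-C1 rises to a double bond, and C1 now bears two double bonds, one to N3 and one to its oxygen, as the central carbon of the isocyanate.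

In this class one molecule passes through the saddle point; its barriers here are measured from the reactant at its lowest located minimum, at B3LYP-D3(BJ)/def2-SVP, on that level's own geometries and harmonic frequencies, the gas ideal at 1 atm, 298.15 K. Three terms lead from the electronic barrier to the free energy of activation: zero-point energy, thermal enthalpy, and minus the temperature times the entropy, each as a change. A correction of -3.5 kcal/mol leads from this step's barrier of 57.0 kcal/mol in electronic energy to 53.5 kcal/mol in free energy. A lone molecule gives up neither its translation nor much of its rotation on the way up, so the entropy term stays small: -0.9 kcal/mol. The median of the corrections over 46 counted steps of this class is -3.9 kcal/mol; between -4.8 kcal/mol and -2.3 kcal/mol lie four of five; the step told here lies inside that range. With only the electronic barrier of a further step in hand: take off 3.9 kcal/mol, keep 1.6 kcal/mol as margin; at least four of five counted steps lay inside. On this step the rule predicts 53.1 kcal/mol, the calculation finds 53.5 kcal/mol, 0.4 kcal/mol away, inside the margin.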